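Let us stay with the drawing for a while. Here is the step: `Clc1ccc([C:8]#[N+:2][S-:9])cc1.C/[CH:5]=[CH:1]\C=O>>C[C@@H:5]1[S:9][N:2]=[C:8](c2ccc(Cl)cc2)[C@@H:1]1C=O`. On the molecule at the left, the para-chlorophenyl ring sits on C8, and C8 is joined to N2, which carries the formal positive charge. S9 stands at the end of that chain with the formal negative charge. On the other molecule, C5 carries a methyl group and C1 carries the formyl group, and these two carbons share the double bond.

The step drawn here, read from left to right, is a 1,3-dipolar cycloaddition of a nitrile sulfide to an alkene.

Reading across the arrow, C8-C1 forms and S9-C5 forms, so a five-membered ring closes through C5, S9, N2, C8 and C1. C1-C5 drops to a single bond, and C8-N2 is drawn triple on the left and double on the right.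

The saddle point and the minima on both sides were optimised at B3LYP-D3(BJ)/def2-SVP, and every other level here is a single point on those geometries. That leaves two questions for the board. What does going from the level of the geometries to each of the others do to the barrier? And how high is the barrier at each level?

Barriers are counted from the separated molecules; unless something else is named they are given in electronic energy, in the gas phase, at B3LYP-D3(BJ)/def2-SVP. We write up the shifts, one line for each level. On the opening line, in electronic energy in the gas phase, the change from B3LYP-D3(BJ)/def2-SVP to M06-2X/def2-TZVP//B3LYP-D3(BJ)/def2-SVP raises the barrier, counted from the separated molecules, by 4.5 kcal/mol. On the second line, in electronic energy in the gas phase, the change from B3LYP-D3(BJ)/def2-SVP to ωB97M-V/def2-TZVP//B3LYP-D3(BJ)/def2-SVP raises the barrier, counted from the separated molecules, by 3.1 kcal/mol. The third line carries the remaining level: in electronic energy in the gas phase, the change from B3LYP-D3(BJ)/def2-SVP to ωB97X-D/6-311+G(d,p)//B3LYP-D3(BJ)/def2-SVP raises the barrier, counted from the separated molecules, by 4.8 kcal/mol.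

Now the barriers themselves, line by line in the same order. Our starting entry for this saddle point is a 2.3 kcal/mol barrier in electronic energy above the separated molecules at B3LYP-D3(BJ)/def2-SVP in the gas phase. Beneath it we write a 6.8 kcal/mol barrier in electronic energy above the separated molecules at M06-2X/def2-TZVP//B3LYP-D3(BJ)/def2-SVP in the gas phase. The next line holds a 5.4 kcal/mol barrier in electronic energy above the separated molecules at ωB97M-V/def2-TZVP//B3LYP-D3(BJ)/def2-SVP in the gas phase. The column closes with a 7.1 kcal/mol barrier in electronic energy above the separated molecules at ωB97X-D/6-311+G(d,p)//B3LYP-D3(BJ)/def2-SVP in the gas phase.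

One further question concerns the two ends of the arrow: how far apart in energy do the molecules on the left and the ring on the right lie? For the level of the geometries, we write down a reaction energy of -39.2 kcal/mol in electronic energy between the separate, relaxed molecules of the two sides at B3LYP-D3(BJ)/def2-SVP in the gas phase. Beneath it goes a reaction energy of -43.3 kcal/mol in electronic energy between the separate, relaxed molecules of the two sides at M06-2X/def2-TZVP//B3LYP-D3(BJ)/def2-SVP in the gas phase. The next entry is a reaction energy of -49.2 kcal/mol in electronic energy between the separate, relaxed molecules of the two sides at ωB97M-V/def2-TZVP//B3LYP-D3(BJ)/def2-SVP in the gas phase. The closing entry is a reaction energy of -45.6 kcal/mol in electronic energy between the separate, relaxed molecules of the two sides at ωB97X-D/6-311+G(d,p)//B3LYP-D3(BJ)/def2-SVP in the gas phase.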